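`c1ccc([C:5]2=[C:10](C3OCCO3)[C:7](=[O:8])[C:3](=[O:4])[O:9]2)cc1>>[O+:4]#[C-:3].c1ccc([C:5](=[O:9])[C:10](C2OCCO2)=[C:7]=[O:8])cc1`

`COC[C:10]1=[C:5](c2ccccc2)[O:9][C:3](=[O:4])[C:7]1=[O:8]>>COC[C:10]([C:5](c1ccccc1)=[O:9])=[C:7]=[O:8].[C-:3]#[O+:4]`

Taken from left to right as drawn, the one reaction is a loss of carbon monoxide from a furan-2,3-dione to an alpha-oxoketene and so is the other.

The single change between the two structures is the group on C10: a 1,3-dioxolan-2-yl group in the 1,3-dioxolan-2-yl member, a methoxymethyl group in the methoxymethyl member. The former is a five-membered ring of three carbons and two oxygens, attached through the carbon that stands between the two oxygens; the latter is a methylene carbon bearing a methoxy group. In each member the left-hand side is one molecule, a five-membered ring of four carbons and one oxygen, with carbonyl groups on two adjacent ring carbons and a phenyl group on a third. The right-hand side is two molecules, carbon monoxide and an open-chain alpha-oxoketene. In the labelled drawing, O9 links C3 and C5, C3 bears O4, C7 bears O8, and C5 bears the phenyl group. The bonds O9-C3 and C3-C7 are gone on the right-hand side, so C3 and O4 stand alone as carbon monoxide, with C3-O4 drawn as a triple bond. O9-C5 rises to a double bond, the ketone of the product. C7-C10 rises to a double bond, in the ketene unit. C10-C5 drops to a single bond. On each side the changed group therefore stands on an atom whose bonds change: on the left-hand side C10 is a ring carbon double-bonded to C5, and on the right-hand side it is the ketene carbon between C7 and C5. C7, next to C10, is the atom that carries C3-C7.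

Both reaction energies are defined alike: the difference between the separate, relaxed molecules of the two sides, with the left-hand side subtracted; what is compared throughout is the electronic reaction energy at B3LYP-D3(BJ)/def2-SVP; reaction energies are ranked with their signs, the more negative being the lower, and not ranked at 1.0 kcal/mol or less apart; reactants and products keep their gas-phase structures, and the solvent model is applied to these in a single-point calculation.

In the gas phase the reaction energy of the 1,3-dioxolan-2-yl member is 23.4 kcal/mol and that of the methoxymethyl member 25.5 kcal/mol; the 1,3-dioxolan-2-yl member's reaction energy is the lower of the two, by 2.1 kcal/mol.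

The 1,3-dioxolan-2-yl member has a reaction energy of 23.6 kcal/mol in a conductor-like polarizable continuum model of toluene, the methoxymethyl member one of 26.0 kcal/mol; the 1,3-dioxolan-2-yl member's reaction energy is the lower of the two, by 2.4 kcal/mol.

The methoxymethyl member's reaction energy less the 1,3-dioxolan-2-yl member's equals the energy of an exchange on paper, in which the methoxymethyl member's reaction runs forwards and the 1,3-dioxolan-2-yl member's backwards.

The shifts from the gas phase to the conductor-like model of toluene are +0.2 kcal/mol (the 1,3-dioxolan-2-yl member) and +0.5 kcal/mol (the methoxymethyl member); that takes the difference from +2.1 kcal/mol to +2.4 kcal/mol: a change of 0.3 kcal/mol.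

In this class, where 341 pairs of 235 reactions are counted, one reaction energy shifts by 0.9 kcal/mol and a pair's difference by 0.2 kcal/mol (median sizes); in eight pairs out of ten the difference changes by 0.5 kcal/mol at most; 196 pairs can be ranked in the gas phase, and in the conductor-like model of toluene the ranking is unchanged in 190, reversed in none and lost, as too close, in 6; that count includes this pair.

If the pair is a new one of this class, estimate the difference in the conductor-like model of toluene by the one in the gas phase; eight times out of ten the two lie within 0.5 kcal/mol; the ranking is kept in 190 of 196 ranked pairs; single reaction energies are shifted at least twice as much, 0.9 kcal/mol against 0.2 kcal/mol in the median; agreement between the two settings is counted; the accuracy of the continuum model is a separate matter.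

Held against that rule, this pair's difference changes by 0.3 kcal/mol, within the rule's 0.5 kcal/mol; in the gas phase as in the conductor-like model of toluene, the lower reaction energy belongs to the 1,3-dioxolan-2-yl member.

How often such an estimate holds was counted on some computed cases of the class; for further cases it may hold less often.

The gas-phase reaction energies are better taken from ωB97M-V/def2-TZVP, which on the same geometries gives +15.3 kcal/mol for the 1,3-dioxolan-2-yl member and +16.6 kcal/mol for the methoxymethyl member.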